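`C[N:4]1[C:9](=O)[CH2:7][C@@:3]1(C)c1cccc(C#N)c1`

We have two bonds to break on this board, C7-C9 and C3-N4, in the reaction `C[N:4]1[C:9](=O)[CH2:7][C@@:3]1(C)c1cccc(C#N)c1>>C[N:4]=[C:9]=O.C[C:3](c1cccc(C#N)c1)=[CH2:7]`. The reactant is a four-membered ring as drawn. N4 carries a methyl group, C9 is the carbonyl carbon, C7 is a methylene, and C3 carries a methyl group and a benzene ring with a cyano group. Let us look at what remains once those two bonds are gone. C7-C3 rises to a double bond, and N4-C9 rises to a double bond. One product holds N4 and C9 with its oxygen; the other holds C3 and C7 with the benzene ring. As drawn, from left to right, this step is a [2+2] cycloreversion of a beta-lactam to an alkene and an isocyanate.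

We have two questions for the board. How high is the saddle point between these two sides, and how far does that number move when we change the level? The saddle point and the minima on both sides are optimised at B3LYP-D3(BJ)/def2-SVP, and every other level is a single point on those geometries. What follows is electronic energy at B3LYP-D3(BJ)/def2-SVP in the gas phase, with each barrier counted from the reactant at its lowest located minimum, wherever nothing else is named.

We begin at the level of the geometries, where the calculation finds a 46.9 kcal/mol barrier in electronic energy above the reactant at its lowest located minimum at B3LYP-D3(BJ)/def2-SVP in the gas phase. The first single point brings a 42.7 kcal/mol barrier in electronic energy above the reactant at its lowest located minimum at B3LYP-D3(BJ)/def2-TZVP//B3LYP-D3(BJ)/def2-SVP in the gas phase. Next on the board we write a 51.6 kcal/mol barrier in electronic energy above the reactant at its lowest located minimum at M06-2X/6-311+G(d,p)//B3LYP-D3(BJ)/def2-SVP in the gas phase. Beside it goes a 51.3 kcal/mol barrier in electronic energy above the reactant at its lowest located minimum at M06-2X/def2-TZVP//B3LYP-D3(BJ)/def2-SVP in the gas phase. The final entry in this column is a 53.2 kcal/mol barrier in electronic energy above the reactant at its lowest located minimum at ωB97X-D/def2-TZVP//B3LYP-D3(BJ)/def2-SVP in the gas phase.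

Now we turn to the other end of the path, the two product molecules apart from each other. Our starting entry here is a reaction energy of 17.8 kcal/mol in electronic energy between the separate, relaxed molecules of the two sides at B3LYP-D3(BJ)/def2-SVP in the gas phase. Under it we write a reaction energy of 10.9 kcal/mol in electronic energy between the separate, relaxed molecules of the two sides at B3LYP-D3(BJ)/def2-TZVP//B3LYP-D3(BJ)/def2-SVP in the gas phase. The next line on the board carries a reaction energy of 17.7 kcal/mol in electronic energy between the separate, relaxed molecules of the two sides at M06-2X/6-311+G(d,p)//B3LYP-D3(BJ)/def2-SVP in the gas phase. Then comes a reaction energy of 15.2 kcal/mol in electronic energy between the separate, relaxed molecules of the two sides at M06-2X/def2-TZVP//B3LYP-D3(BJ)/def2-SVP in the gas phase. This column closes with a reaction energy of 18.2 kcal/mol in electronic energy between the separate, relaxed molecules of the two sides at ωB97X-D/def2-TZVP//B3LYP-D3(BJ)/def2-SVP in the gas phase.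

Back to the saddle point, then, and to our second question. How far does each single-point barrier stand from the number at the level of the geometries? We take the levels in the same order. Set against B3LYP-D3(BJ)/def2-SVP, B3LYP-D3(BJ)/def2-TZVP//B3LYP-D3(BJ)/def2-SVP lowers the barrier, counted from the reactant at its lowest located minimum, by 4.2 kcal/mol; both barriers are in electronic energy in the gas phase. Now for the next entry: set against B3LYP-D3(BJ)/def2-SVP, M06-2X/6-311+G(d,p)//B3LYP-D3(BJ)/def2-SVP raises the barrier, counted from the reactant at its lowest located minimum, by 4.7 kcal/mol; both barriers are in electronic energy in the gas phase. The entry beside it completes that pair: set against B3LYP-D3(BJ)/def2-SVP, M06-2X/def2-TZVP//B3LYP-D3(BJ)/def2-SVP raises the barrier, counted from the reactant at its lowest located minimum, by 4.4 kcal/mol; both barriers are in electronic energy in the gas phase. That leaves one level on the board, and set against B3LYP-D3(BJ)/def2-SVP, ωB97X-D/def2-TZVP//B3LYP-D3(BJ)/def2-SVP raises the barrier, counted from the reactant at its lowest located minimum, by 6.3 kcal/mol; both barriers are in electronic energy in the gas phase.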